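Take the reaction as drawn: `C/[N:9]=[CH:5]\N.C[N:6](C)[CH3:8]>>C[N:9]([CH:5](N)[N:6](C)C)[CH3:8]`. What sits at the reacting atoms? C5 bears one hydrogen and an amino group, and a double bond ties it to N9. N9 bears a methyl group. N6 is the nitrogen of trimethylamine and bears three methyl groups, of which C8 is one. The steps of one class all share one pattern of changing bonds between the same elements; in this step two carbon-nitrogen bonds form, a carbon-nitrogen bond breaks and a carbon-nitrogen double bond becomes a single bond; the members are steps that start from two molecules, taken from a public data set and computed anew. For the class it counts which bonds change and which of them share an atom, nothing else in the molecules; no member has more than 10 non-hydrogen atoms.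

Now walk through the step with me. What are the two molecules? One is an amidine, with two nitrogens on the single carbon C5, and the amino nitrogen there carries two hydrogens. The other is a tertiary amine, and its nitrogen N6 carries no hydrogen at all. Which bonds change, and between which atoms? You have four to name. N6-C5 forms, a new bond from the amine nitrogen to the amidine carbon. C8-N6 breaks, and C8-N9 forms, which gives the methyl carbon C8 a new nitrogen partner. C5-N9 drops to a single bond. Which atoms make up the saddle point's ring? At the saddle point the reacting atoms N6, C5, N9 and C8 form a ring of four atoms. And what is new in the product? C5 now bears three nitrogens and a hydrogen, while N9 and N6 each bear two methyl groups and C5.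

One level throughout, B3LYP-D3(BJ)/def2-SVP, gas phase, geometries and harmonic frequencies included; in this class two molecules meet at the saddle point; each barrier is taken from the separated molecules. To the electronic barrier is added the change in zero-point energy, the energy that a molecule's vibrations keep even at absolute zero. This step has an electronic barrier of 73.5 kcal/mol; with zero-point energy it stands at 73.3 kcal/mol: a correction of -0.2 kcal/mol. Four in five of 102 counted steps of the class show a correction from +0.1 kcal/mol to +1.9 kcal/mol, median +1.2 kcal/mol; this step's correction lies under that range. The rule to carry over: electronic barrier plus 1.2 kcal/mol gives the barrier with zero-point energy, within 1.1 kcal/mol for at least four in five counted steps. Here: 74.7 kcal/mol by the sum, 73.3 kcal/mol by the calculation: 1.4 kcal/mol apart, outside the margin.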